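The reactant end of the path, before any bond has started to change, holds an open-chain cation. The step as drawn is `[OH+]=C([CH:1]=[CH2:2])/[CH:3]=[CH:8]/C1CC1>>OC1=[CH:3][C@@H:8](C2CC2)[CH2:2][CH+:1]1`. The step drawn here, read from left to right, is a Nazarov cyclisation.

The reactant is built on a chain of five carbons. At the middle of the chain stands a carbon double-bonded to an oxygen, and that oxygen bears one hydrogen and the formal positive charge. On one side of this carbon lies C1, which bears one hydrogen and is double-bonded to C2, a methylene end with two hydrogens. On the other side lies C3, which also bears one hydrogen and is double-bonded to C8. C8 carries one hydrogen and a cyclopropyl group, a three-membered ring of carbons attached through one of its members. The two ends of the chain thus differ as drawn: C2 has no substituent, and C8 has the cyclopropyl group.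

These two ends are the atoms that meet. C2-C8 forms, and it is the one new bond of the step; no bond breaks outright. C2-C1 drops to a single bond, and C3-C8 drops to a single bond as well, in the same step. No hydrogen moves from one atom to another.

The product has a five-membered ring made of C1, C2, C8, C3 and the carbon that bears the oxygen. That carbon now holds a neutral hydroxyl group through a single bond, and it is double-bonded to C3. The formal positive charge is drawn at C1, which keeps its hydrogen and stands between the hydroxyl-bearing carbon and C2. C2 is now a ring methylene, still with its two hydrogens. C8 has become a saturated carbon with four different neighbours: its hydrogen, the cyclopropyl group, C2 and C3. It is a stereocentre in the product, drawn with one configuration. The cyclopropyl ring is drawn intact on both sides of the reaction.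

Counted from the minimum at the reactant end of the path, the energies are electronic, at B3LYP-D3(BJ)/def2-SVP in the gas phase; how far a bond has come is measured by the share made of its change in Wiberg bond order from end to end of the path. 24.0 kcal/mol up to the saddle point, +11.3 kcal/mol from end to end of the path. At the saddle point C2-C8 measures 1.97 Å (bond order 0.51). There the forming bond has come 50% of its way; in its class, 34 steps computed alike, the median is 45% and eight of ten lie between 36% and 51%: this step lies at the upper edge of that span. Cut in two at their median reaction energy, -2.8 kcal/mol, these steps part so: the half with the lower reaction energies has its saddle points at a median of 38%, the other half at 48%: in this class the bonds have come less far at the saddle points of the steps with the lower reaction energies; this step is of the half with the higher reaction energies. Three classes computed alike, in the order of their median reaction energies, each with that median and with the median of how far the bonds have come at its saddle points: 233 steps of the kind a 1,3-dipolar cycloaddition of a diazo compound to an alkyne: -44.0 kcal/mol, 27%; 90 steps of the kind a Wolff rearrangement: -23.2 kcal/mol, 40%; this step's own class, 34 steps: -2.8 kcal/mol, 45%. At the more reliable ωB97M-V/def2-TZVP the median reaction energy for the Wolff rearrangement would be about -33 kcal/mol in place of -23.2 kcal/mol.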